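For the step `C/[CH:5]=[CH:1]/[CH:2]=[CH:6]/Cl.Clc1ccc(C[CH:3]=[O:4])cc1>>C[C@@H:5]1[CH:1]=[CH:2][C@H:6](Cl)[O:4][C@@H:3]1Cc1ccc(Cl)cc1`, how high is the barrier, how long are the two forming bonds at the transition state, and what does that transition state look like?

The forecaster could see the structures, the labelled atoms, the bonds that change, the level and the medium, and it could see no number of the calculation. As drawn, from left to right, this step is a hetero-Diels-Alder reaction of a diene with a heterodienophile. Partner A is `C/[CH:5]=[CH:1]/[CH:2]=[CH:6]/Cl`, which bears C1, C2, C5 and C6, and partner B is `[O:4]=[CH:3]Cc1ccc(Cl)cc1`, which bears C3 and O4. The structures can be read as follows. C5 bears the methyl group and C6 bears the chlorine. C3 is the carbonyl carbon of the aldehyde, and it carries a methylene group joined to a chlorinated benzene ring. Two bonds form, C5-C3 and C6-O4, and a six-membered ring closes. In the product, O4 is bonded to both C3 and C6, and C6 keeps its chlorine. C3-O4 drops to a single bond, C5-C1 and C2-C6 drop to single bonds, and C1-C2 rises to a double bond, the one double bond of the new ring.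

From the structures alone the forecaster reasoned that the chlorine on C6 would donate lone-pair density into the diene. It reasoned that the remote end C5 would then be the most nucleophilic carbon, and that C3 would be the electrophilic centre of the aldehyde. That pairing should make C5-C3 the shorter of the two forming bonds at the transition state. The forecaster thought that oxygen would be a poorer partner for overlap, and it expected C6-O4 to be noticeably longer than C5-C3. The forecaster reasoned that the aldehyde would be a weak partner with no acceptor group to activate it, and it expected that weakness to show in the barrier, with no catalyst present to help. The forecaster judged the forming bonds to stand between van der Waals contact and their final lengths, and it concluded that the transition state would be central.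

Now to the calculation, beginning with a note on conventions: unless the sentence names something else, read every energy as electronic energy with zero-point energy at ωB97M-V/def2-TZVP on geometries from B3LYP-D3(BJ)/def2-SVP in the gas phase and every barrier as measured from the separated molecules. For the step as a whole, the calculation has a -21.7 kcal/mol reaction energy at ωB97M-V/def2-TZVP//B3LYP-D3(BJ)/def2-SVP in the gas phase, in electronic energy with zero-point energy, between the separate, relaxed molecules of the two sides. The saddle point on the way there carries a single imaginary frequency of 580i cm-1, and the path has a single stage. Next comes the height of that saddle point. One set of structures, the saddle point and the minima on both sides as optimised at B3LYP-D3(BJ)/def2-SVP, gives a barrier in electronic energy with zero-point energy above the separated molecules in the gas phase of 18.5 kcal/mol at B3LYP-D3(BJ)/def2-SVP, 16.7 kcal/mol at PBE0-D3(BJ)/def2-SVP, 23.4 kcal/mol at ωB97X-D/6-311+G(d,p), 26.1 kcal/mol at ωB97X-D/def2-TZVP and 24.5 kcal/mol at ωB97M-V/def2-TZVP. The blind forecast of 28.0 kcal/mol for the barrier in electronic energy with zero-point energy above the separated molecules at ωB97M-V/def2-TZVP//B3LYP-D3(BJ)/def2-SVP in the gas phase was 3.5 kcal/mol too high.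

What does it cost the two molecules to take up their shapes at the saddle point? The electronic distortion energy of partner A at B3LYP-D3(BJ)/def2-SVP in the gas phase, 27.9 kcal/mol, is larger than that of partner B, 17.7 kcal/mol. Set against those two costs stands an electronic interaction energy of -29.6 kcal/mol between the two distorted partners at the transition state at B3LYP-D3(BJ)/def2-SVP in the gas phase. On the side of the frontier orbitals, the calculation places the HOMO of partner A at -6.2 eV at B3LYP-D3(BJ)/def2-SVP and the LUMO of partner B at -0.9 eV at B3LYP-D3(BJ)/def2-SVP. The gap from the HOMO of partner B to the LUMO of partner A at B3LYP-D3(BJ)/def2-SVP, 5.6 eV, is larger than the gap from the HOMO of partner A to the LUMO of partner B at B3LYP-D3(BJ)/def2-SVP, 5.2 eV.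

The geometry comes next. The calculated transition state is endo, and the reacting atoms form a ring of six atoms. For the new carbon-carbon bond, the optimised structures have a C5-C3 distance of 1.54 Å at the product end of the path and a C5-C3 distance of 1.96 Å at the transition state. The forecast of 2.05 Å for C5-C3 was 0.09 Å too long, which counts as a hit. For the new carbon-oxygen bond, the same structures have a C6-O4 distance of 1.38 Å at the product end of the path and a C6-O4 distance of 2.08 Å at the transition state. The forecast of 2.35 Å for C6-O4 was 0.27 Å too long.

Electrons and bond orders remain, and a convention applies to both: the charges are IAO charges and the bond orders are of Wiberg's kind, in the IAO basis, at B3LYP-D3(BJ)/def2-SVP. Between the two molecules, partner A has given up 0.24 e of charge at the transition state, and partner B has taken up 0.24 e of charge at the transition state. Within partner A, the calculation has a C1-C2 bond order of 1.44 at the transition state, a C5-C1 bond order of 1.33 and a C2-C6 bond order of 1.43. Within partner B, the carbonyl stands at a C3-O4 bond order of 1.40. The two new bonds stand at a C5-C3 bond order of 0.52 and a C6-O4 bond order of 0.32.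

How far have these two come? C5-C3 has made 53% of its change in bond order, and C6-O4 has made 30% of its change in bond order. On average the two forming bonds stand at 42% of their change in bond order. The blind forecast that the transition state would be central holds: the transition state is central.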